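`CS[CH:8]=[C:6]=O.COC(=O)OC[CH:5]=[O:2]`

How does this step, read from its structures, stand within its class? A methylthio group and a hydrogen sit on C8, next to C6, while a hydrogen and a methylene carrying a methyl carbonate group sit on C5, next to O2: `CS[CH:8]=[C:6]=O.COC(=O)OC[CH:5]=[O:2]>>COC(=O)OC[C@@H:5]1[C@H:8](SC)[C:6](=O)[O:2]1`. As drawn, from left to right, this step is a [2+2] cycloaddition of a ketene with a carbonyl compound to a beta-lactone. The ketene is `CS[CH:8]=[C:6]=O`: C8 is doubly bonded to C6, and C6 is doubly bonded to an oxygen atom that carries no label. The carbonyl compound is the aldehyde `COC(=O)OC[CH:5]=[O:2]`, with C5 doubly bonded to O2, and its methylene joins C5 to an oxygen of the carbonate. The product is `COC(=O)OC[C@@H:5]1[C@H:8](SC)[C:6](=O)[O:2]1`. Its ring has four members, three carbons and one oxygen. C8-C5 forms, a new bond between the two carbons that carry hydrogen. C6-O2 forms, a new bond from the carbonyl carbon of the ketene to the aldehyde oxygen. C8-C6 drops to a single bond, and C5-O2 drops to a single bond. In the product, C6 is the carbonyl carbon of the lactone, bonded to C8, to O2 and to its unlabelled oxygen. C5 and C8 are both stereocentres as the product is drawn. A reaction energy is the difference between the separate, relaxed molecules of the two sides; both levels are run on one set of geometries, from B3LYP-D3(BJ)/def2-SVP; the energies are electronic, in the gas phase. This step's reaction energy is -32.9 kcal/mol at B3LYP-D3(BJ)/def2-SVP and -25.6 kcal/mol at B3LYP-D3(BJ)/def2-TZVP; that is a shift of +7.3 kcal/mol. In this class, with 383 steps counted, the median shift is +6.3 kcal/mol, with eight of ten between +5.4 kcal/mol and +7.4 kcal/mol; this step is among those counted and lies inside that span. For a further step in this class, add 6.3 kcal/mol to its reaction energy at B3LYP-D3(BJ)/def2-SVP to estimate the one at B3LYP-D3(BJ)/def2-TZVP; 1.1 kcal/mol is the margin, as far as that span reaches from the median; what the margin covers is the shift's spread among the counted steps, not the error of either level. Worked on this step, -32.9 kcal/mol plus 6.3 kcal/mol makes -26.6 kcal/mol; the value computed at B3LYP-D3(BJ)/def2-TZVP is -25.6 kcal/mol, a gap of 1.0 kcal/mol, inside the margin.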